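The bond to be made in `CC[C:3]#[N+:1][N-:2][CH:6]=[CH2:4]>>CC[C:3]1=[N:1][N:2]=[CH:6][CH2:4]1` is C3-C4, and no bond is drawn as cut outright. C6-C4 drops to a single bond. N2-C6 rises to a double bond. C3-N1 is drawn triple on the left and double on the right. The product holds a five-membered ring. The step drawn here, read from left to right, is a 1,5-electrocyclisation of an N-vinyl nitrile imine.

An ethyl group stands on C3. N1 bears the formal positive charge and N2 the formal negative one, and the drawing on the right has neither charge. C6 and C4 are the two carbons of the vinyl group, with C4 as its methylene end. C4 ends up joined to both C3 and C6. Count the hydrogens: C6 carries one on both sides and C4 two on both sides, so no hydrogen moves in this step.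

A sceptic stops here: two drawings give two ends of a path and nothing of what lies between them. The energies and bond orders in between have to come from the calculation, and each claim gets checked against it. What follows is electronic energy at B3LYP-D3(BJ)/def2-SVP in the gas phase wherever nothing else is named, with each barrier counted from the minimum at the reactant end of the path. Bond orders are Wiberg bond orders in the IAO basis. The path has a single stage.

Where does the transition state lie? The transition state comes at 29% of the stretch of the path in which the bonds change. How long is C3-C4 at that point, and how high does the energy stand? 29% into the stretch of the path in which the bonds change, the electronic energy at B3LYP-D3(BJ)/def2-SVP in the gas phase stands at 17.6 kcal/mol above the minimum at the reactant end of the path; C3-C4 is 2.40 Å long (bond order 0.33). The calculation puts the climb at a barrier of 17.6 kcal/mol in electronic energy above the minimum at the reactant end of the path at B3LYP-D3(BJ)/def2-SVP in the gas phase. Beside it stands a barrier of 14.0 kcal/mol in electronic energy above the minimum at the reactant end of the path at ωB97M-V/def2-TZVP//B3LYP-D3(BJ)/def2-SVP in the gas phase.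

How far has the bond change come at the transition state? Judged by how far the bond change has come at the transition state, 26% (under 40% early, over 60% late), the transition state is early; the per cent of the stretch says where it lies on the way, which is another measure. Where on the path does C3-C4 reach the middle of its change? C3-C4 is half changed at 48% of the stretch of the path in which the bonds change.

Take nothing from one point alone, and go back to C3-C4. What are its length and bond order further along the stretch? 77% into the stretch of the path in which the bonds change, the electronic energy at B3LYP-D3(BJ)/def2-SVP in the gas phase stands at 7.6 kcal/mol below the minimum at the reactant end of the path; C3-C4 is 1.89 Å long (bond order 0.84). At 77% of that stretch the path is not yet at its end: the energy there lies 29.9 kcal/mol above the minimum at the product end of the path. The step carries a reaction energy of -37.5 kcal/mol in electronic energy between the minima at the two ends of the path at B3LYP-D3(BJ)/def2-SVP in the gas phase. With the geometries unchanged, a better level, ωB97M-V/def2-TZVP, gives this step a reaction energy of -48.8 kcal/mol.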